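`N[C:9](=O)[O:6][CH2:8][O:1]CO`

You have C9-O1 to form, C9-O6 to break and C8-O1 to break in this step: `N[C:9](=O)[O:6][CH2:8][O:1]CO>>[O:6]=[CH2:8].N[C:9](=O)[O:1]CO`. The steps of its class are taken from two public data sets and computed anew: those in which the same pattern of bonds between the same elements forms, breaks and changes in order. What is the reactant? Read `N[C:9](=O)[O:6][CH2:8][O:1]CO` from the left and you meet a carbamate. C9 is its carbonyl carbon, and it bears three things as drawn: an amino group, the carbonyl oxygen and O6. O6 links C9 to C8, a methylene carbon. C8 carries O1 as its second oxygen, so C8 stands between two oxygen atoms. O1 leads on to a further methylene carbon, and that carbon ends in a hydroxyl group. How far apart are the two atoms that have to bond? C9 and O1 are three bonds apart in the reactant, joined through O6 and C8.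

Which atoms take part, then? There are four of them: C9, O6, C8 and O1, neighbours in one unbroken row. The amino group and the carbonyl oxygen stay on C9, the two hydrogens stay on C8, and the methylene carbon with its hydroxyl group stays on O1. At the saddle point the reacting atoms form a ring of four atoms. What becomes of O6? It keeps C8 alone, and C8-O6 rises to a double bond.

Two molecules come out of the one. The first is formaldehyde, `[CH2:8]=[O:6]`, which holds C8 and O6. The second is `N[C:9](=O)[O:1]CO`, a new carbamate, and what is new in it is the bond from C9 to O1.

Counted from the minimum at the reactant end of the path: electronic energies, gas phase, geometries from B3LYP-D3(BJ)/def2-SVP throughout. This step's barrier reads 67.0 kcal/mol at M06-2X/def2-TZVP and 63.5 kcal/mol at ωB97M-V/def2-TZVP, a move by -3.5 kcal/mol. Eight of ten of the 112 steps of its class computed alike show a move between -5.0 kcal/mol and -2.8 kcal/mol, with a median of -3.6 kcal/mol: this step lies inside that span. For a next step of this class computed alike: add the class's median to the barrier at M06-2X/def2-TZVP and allow for 1.4 kcal/mol: in eight of ten or more of these steps the sum lay that near the barrier at ωB97M-V/def2-TZVP. This step's own sum, 63.4 kcal/mol, misses its barrier at ωB97M-V/def2-TZVP by 0.1 kcal/mol: within the allowance; with nothing added the two barriers lie 3.5 kcal/mol apart; this step is itself among the 112 steps counted.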